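What could a forecaster see here, and what not? It had the two structures, the list of bonds that change, the level and the medium, and it had no number at all. Whatever it said of heights and distances rested on the drawing alone.

The reaction as drawn is `C[c:1]1[n:5][n:3][cH:2][n:8][n:7]1.O=[N+]([O-])[CH:10]=[CH2:6]>>C[C@:1]12[N:5]=[N:3][C@H:2]([N:8]=[N:7]1)[CH2:6][C@@H:10]2[N+](=O)[O-]`. The step drawn here, read from left to right, is a Diels-Alder reaction of an azine with an alkene. Here partner A is `C[c:1]1[n:5][n:3][cH:2][n:8][n:7]1`, which bears C1, C2, N3, N5, N7 and N8, and partner B is `[CH2:6]=[CH:10][N+](=O)[O-]`, which bears C6 and C10.

What does the drawing give away? Partner A is a six-membered ring of four nitrogens and two carbons. C1 bears the methyl group and C2 bears a hydrogen. In partner B the nitro group stands on C10, and C6 is the methylene end. Two bonds form, C1-C10 and C2-C6. C10-C6 drops to a single bond. C1-N7, C1-N5, N8-C2 and N3-C2 drop to single bonds as well, while N7-N8 and N5-N3 rise to double bonds.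

What has to be known before anything can be claimed? Three things: how high the barrier stands, how long the two new bonds are at the saddle point, and where that point lies on the path.

The forecaster reasoned that both partners were electron-poor and that the electronic match should be mediocre. It concluded that the barrier should stand above that of a better matched alkene. The forecaster argued that the nitro group should pull density from C10. It expected C6 to carry the largest coefficient in the frontier orbital of the alkene. It reasoned that C2 should be a readier electrophilic site than C1 with its methyl group. Both arguments led it to expect C2-C6 to be considerably shorter than C1-C10 at the transition state. It pictured one bond fairly advanced and the other barely formed, and it judged the transition state central.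

Each of these claims can now be put to the test, beginning with the distances. How long is the bond growing at the nitro-bearing carbon? The optimised structure has a C1-C10 distance of 2.24 Å at the transition state. The forecast of 2.55 Å for C1-C10 was 0.31 Å too long. And at the methylene end? The calculation has a C2-C6 distance of 2.04 Å. The forecast of 2.15 Å for C2-C6 was 0.11 Å too long, which counts as a hit. What should those distances be set against? The path closes with a C1-C10 distance of 1.57 Å at the product end of the path and a C2-C6 distance of 1.55 Å.

A distance by itself says nothing about how much bonding is present, so a second measure is needed. Here by bond order is meant the Wiberg bond order in the IAO basis, by charge the IAO charge, at B3LYP-D3(BJ)/def2-SVP. The new bonds show a C1-C10 bond order of 0.31 at the transition state and a C2-C6 bond order of 0.43. What has happened meanwhile in the old framework? Around C1 the ring has a C1-N7 bond order of 1.22 and a C1-N5 bond order of 1.22. Around C2 it has an N8-C2 bond order of 1.22 and an N3-C2 bond order of 1.21. The two nitrogen-nitrogen bonds stand at an N7-N8 bond order of 1.62 and an N5-N3 bond order of 1.62. The alkene link has a C10-C6 bond order of 1.46.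

Does the path pause anywhere on its way? The path runs in one stage. How much of the change has been covered at the saddle point? C1-C10 has covered 34% of the way to its product bond order at the transition state, and C2-C6 has covered 45% of the way to its product bond order. On average the two forming bonds stand at 39% of their change in bond order. As to where that point lies on the path, the blind forecast that the transition state would be central does not hold: the saddle point is early.

Has charge passed between the partners by then? The calculation places a net charge of -0.01 e on partner A at the transition state and a net charge of 0.01 e on partner B at the transition state.

Energies remain, and they need a convention. Throughout, the level is ωB97M-V/def2-TZVP//B3LYP-D3(BJ)/def2-SVP in the gas phase and the energies are given in free energy (harmonic, 1 atm), unless something else is named; a barrier is counted from the complex of the two partners. Which pair of frontier orbitals lies closer? The gap from the HOMO of partner A to the LUMO of partner B at B3LYP-D3(BJ)/def2-SVP, 3.8 eV, is smaller than the gap from the HOMO of partner B to the LUMO of partner A at B3LYP-D3(BJ)/def2-SVP, 5.2 eV. What does it cost to reshape the two molecules? The electronic distortion energy of partner A at B3LYP-D3(BJ)/def2-SVP in the gas phase, 19.2 kcal/mol, is larger than that of partner B, 9.7 kcal/mol. What comes back once they meet? Between them the calculation has an electronic interaction energy of -18.3 kcal/mol between the two distorted partners at the transition state at B3LYP-D3(BJ)/def2-SVP in the gas phase. The 19.2 kcal/mol of electronic energy to distort partner A, the 9.7 kcal/mol of electronic energy to distort partner B and the electronic interaction energy of -18.3 kcal/mol between them add up to the barrier of 10.6 kcal/mol in electronic energy above the separated molecules at B3LYP-D3(BJ)/def2-SVP in the gas phase.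

What does the whole step deliver? From end to end the path has a -10.8 kcal/mol reaction energy in free energy (harmonic, 1 atm) between the minima at the two ends of the path at ωB97M-V/def2-TZVP//B3LYP-D3(BJ)/def2-SVP in the gas phase. One question is left, the height of the climb from the complex. The calculation arrives at a barrier in free energy (harmonic, 1 atm) above the complex of the two partners at ωB97M-V/def2-TZVP//B3LYP-D3(BJ)/def2-SVP in the gas phase that comes to 25.2 kcal/mol. The blind forecast of 26.0 kcal/mol for the barrier in free energy (harmonic, 1 atm) above the complex of the two partners at ωB97M-V/def2-TZVP//B3LYP-D3(BJ)/def2-SVP in the gas phase was 0.8 kcal/mol too high, which counts as a hit.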